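In `Fc1ccc(C[C:9]#[CH:4])cc1.C1CO[BH:2]O1>>Fc1ccc(C/[CH:9]=[CH:4]/[B:2]2OCCO2)cc1` two new bonds have to form, C4-B2 and C9-H2, and one bond, B2-H2, has to break. C4 is the terminal alkyne carbon, C9 is the internal one joined to the benzylic methylene, and the C4-C9 link is drawn triple on the left and double on the right. B2 ends on C4 and H2 ends on C9, so two atoms that start out bonded to each other finish on neighbouring carbons. The step drawn here, read from left to right, is a hydroboration of an alkyne by a free monomeric borane, boron and hydrogen adding to one side over four centres.

How high is the barrier of this step? In which kind of energy is that height told, and how many other values does the same saddle point carry? How far apart do those values lie when the kind of energy or the level of theory is changed? Here the level is ωB97M-V/def2-TZVP//B3LYP-D3(BJ)/def2-SVP in the gas phase, energies are told in electronic energy and a barrier is measured from the separated molecules, save where something else is named. On that footing the step has a barrier of 32.1 kcal/mol above the separated molecules, in electronic energy at ωB97M-V/def2-TZVP//B3LYP-D3(BJ)/def2-SVP in the gas phase.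

The first correction is zero-point energy, and the calculation places the step at a barrier of 32.1 kcal/mol above the separated molecules, in electronic energy with zero-point energy at ωB97M-V/def2-TZVP//B3LYP-D3(BJ)/def2-SVP in the gas phase. Enthalpy comes next, with a barrier of 31.6 kcal/mol above the separated molecules, in enthalpy at ωB97M-V/def2-TZVP//B3LYP-D3(BJ)/def2-SVP in the gas phase. Free energy brings a barrier of 44.8 kcal/mol above the separated molecules, in free energy (harmonic, 1 atm) at ωB97M-V/def2-TZVP//B3LYP-D3(BJ)/def2-SVP in the gas phase. The low-mode treatment gives a barrier of 45.3 kcal/mol above the separated molecules, in free energy (low modes after Grimme, 1 atm) at ωB97M-V/def2-TZVP//B3LYP-D3(BJ)/def2-SVP in the gas phase. The standard state of a free energy in a dissolved medium is the reference concentration at which every species is counted, and it replaces the reference pressure of a gas. On the concentration standard state, the harmonic treatment has a barrier of 42.9 kcal/mol above the separated molecules, in free energy (harmonic, 1 M) at ωB97M-V/def2-TZVP//B3LYP-D3(BJ)/def2-SVP in the gas phase, and the low-mode treatment has a barrier of 43.5 kcal/mol above the separated molecules, in free energy (low modes after Grimme, 1 M) at ωB97M-V/def2-TZVP//B3LYP-D3(BJ)/def2-SVP in the gas phase.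

Now the geometries stay fixed and the level changes. Level after level on the same structures (the saddle point and the minima on both sides, from B3LYP-D3(BJ)/def2-SVP), the barrier in electronic energy above the separated molecules in the gas phase reads 30.1 kcal/mol at B3LYP-D3(BJ)/def2-SVP, 35.1 kcal/mol at B3LYP-D3(BJ)/def2-TZVP, 32.4 kcal/mol at M06-2X/6-311+G(d,p), 27.8 kcal/mol at PBE0-D3(BJ)/def2-TZVP and 32.1 kcal/mol at ωB97M-V/def2-TZVP. Counted against the geometry's own level, from B3LYP-D3(BJ)/def2-SVP to B3LYP-D3(BJ)/def2-TZVP//B3LYP-D3(BJ)/def2-SVP the barrier, counted from the separated molecules, rises by 5.0 kcal/mol; both barriers are in electronic energy in the gas phase. Next, from B3LYP-D3(BJ)/def2-SVP to M06-2X/6-311+G(d,p)//B3LYP-D3(BJ)/def2-SVP the barrier, counted from the separated molecules, rises by 2.3 kcal/mol; both barriers are in electronic energy in the gas phase. Finally, from B3LYP-D3(BJ)/def2-SVP to PBE0-D3(BJ)/def2-TZVP//B3LYP-D3(BJ)/def2-SVP the barrier, counted from the separated molecules, falls by 2.3 kcal/mol; both barriers are in electronic energy in the gas phase.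

The path shows a reaction energy of -45.1 kcal/mol between the minima at the two ends of the path, in electronic energy at B3LYP-D3(BJ)/def2-SVP in the gas phase. The step has a reaction energy of -43.2 kcal/mol between the minima at the two ends of the path, in electronic energy at ωB97M-V/def2-TZVP//B3LYP-D3(BJ)/def2-SVP in the gas phase.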